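The drawn structures come as one reaction: `C(S(n1c(N)nc2c1cc(/C(c1cc(F)cc(F)c1)=C/[C:5]#[CH:6])cc2)(=O)=O)(C)C.c1(ccc(cc1)F)C[N:2]=[N+:4]=[N-:9]>>c1cc(/C(=C/[c:5]2[cH:6][n:9][n:4][n:2]2Cc2ccc(F)cc2)c2cc(cc(c2)F)F)cc2n(c(nc12)N)S(=O)(C(C)C)=O`. In the substrate, C5 and C6 are joined by a triple bond; C5 bears the alkene chain and C6 bears only hydrogen. In the fluorobenzyl azide, N2 carries the benzyl carbon, N4 stands in the middle and N9 is the terminal nitrogen, with N2-N4 and N4-N9 drawn as double bonds. The product has a new five-membered ring, and the new bonds in it are C6-N9 and C5-N2. The benzyl group sits on N2 in that ring, and the alkene chain sits on C5.

In kind, the step is a cycloaddition of an azide to a terminal alkyne that gives the 1,5-triazole.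

The forecaster had the drawings, the bonds that change, the method and what was asked, but no number. The forecaster reasoned that both linear partners must bend. It thought that the stabilisation of the ring would come late. The forecaster expected the alkenyl group with its two aryl rings to ease the barrier slightly, but it judged the alkyne a weak activator with no strongly withdrawing group attached. The forecaster expected a cost from bringing the benzyl group and the alkenyl group close together in this orientation. The forecaster assumed that the two large partners would attract each other when they first meet, and that giving up much of this attraction at the compact transition state should raise the barrier. From these points the forecaster guessed a single figure for the barrier.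

The forecaster then turned to the forming bonds. The forecaster reasoned that open N9 meeting open C6 should make C6-N9 the shorter of the pair. The forecaster expected C5-N2 to be the longer one because it joins two substituted centres and the alkenyl group could hold developing density at C5.

Now the calculation. The source of both energies and geometries is OrbMol v2, which is a neural network potential. The potential imitates ωB97M-V with def2-TZVPD. Energies and geometries both carry a correction from a small network trained on like steps at the potential's target DFT level. Values are gas-phase electronic energy, counted from the complex of the two partners.

For this reaction the calculation returns a 24.5 kcal/mol barrier. The blind forecast of 22.0 kcal/mol for the barrier lies 2.5 kcal/mol under the calculated value. Across the whole reaction, the energy balance comes to a reaction energy of -69.1 kcal/mol, between the minima at either end. A single arrangement and conformer of the partners was followed, and a lower one is not ruled out.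

Next, the bonds themselves. GFN2-xTB supplied charges and Wiberg bond orders. In the alkyne and azide parts, the saddle point has a bond order of 2.51 for C6-C5 at the saddle point, a bond order of 1.48 for N2-N4 and a bond order of 2.05 for N4-N9. The new bonds at that same point show a bond order of 0.30 for C6-N9 and a bond order of 0.22 for C5-N2.

In the triazole, the new bonds stand as C6-N9 at 1.36 Å at the path's product end and C5-N2 at 1.35 Å at the product end of the path.

Turning to the distances at the transition state, the computed structure shows C6-N9 at 2.12 Å at the transition state. The forecast of 2.05 Å for C6-N9 is 0.07 Å shorter than the calculated value. The other new bond appears in that structure as C5-N2 at 2.16 Å in the transition state. The guess of 2.23 Å for C5-N2 is 0.07 Å longer than the calculated value.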